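At the reactant end there are two separate molecules and every bond is still as drawn. One is the vinyl azide `C=C[N:3]=[N+:1]=[N-:8]`. Its chain of three nitrogens runs from N3, which carries the vinyl group, through the formally positive N1 to the formally negative terminal N8. The other is allyl methyl ether, `COC[CH:2]=[CH2:9]`. Its double bond joins C2, which carries the methoxymethyl group, to the unsubstituted methylene end C9.

The product is `C=C[N:3]1[N:1]=[N:8][C@H:2](COC)[CH2:9]1`, a ring made of the five atoms N3, N1, N8, C2 and C9. Reading the two drawings side by side tells what has to happen. N3-C9 forms. N8-C2 forms. C9-C2 and N3-N1 each drop to a single bond, and the formal charges on N1 and N8 are gone in the ring. The vinyl group on N3 and the ether side chain on C2 are carried along unchanged. The reacting atoms make a ring of five at the transition state as well.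

That leaves the questions a drawing cannot settle. Is there a stop on the way between the two new bonds? Where on the path does the top of the hill lie? How far apart are the bonding atoms at each point, and how high is the hill?

Some conventions come in here, so that the numbers can be read. For everything below, charges are IAO charges and bond orders are Wiberg bond orders in the IAO basis. As for energies, the level is B3LYP-D3(BJ)/def2-SVP in the gas phase and the energies are given in electronic energy, unless something else is named; a barrier is counted from the complex of the two partners.

On the question of a stop along the way, the calculation gives a plain result: the path runs in one stage.

Now walk the path from the reactant side. The things to watch are the two gaps, from N3 to C9 and from N8 to C2, and the energy that goes with them. According to the calculation, at 3% of the stretch of the path in which the bonds change the electronic energy at B3LYP-D3(BJ)/def2-SVP in the gas phase is 9.3 kcal/mol above the complex of the two partners, with N3-C9 at 2.54 Å (bond order 0.06), N8-C2 at 2.64 Å (0.05).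

The next thing to find is the top. The calculation finds that the transition state comes at 46% of the stretch of the path in which the bonds change, and judged by how far the bond changes have come, the transition state is early.

What do the two gaps look like just on the product side of the top? Here the same two distances and their bond orders are the things to read. The calculation finds that at 50% of the stretch of the path in which the bonds change the electronic energy at B3LYP-D3(BJ)/def2-SVP in the gas phase is 17.3 kcal/mol above the complex of the two partners, with N3-C9 at 2.12 Å (bond order 0.36), N8-C2 at 2.09 Å (0.40).

When does each new bond pass the middle of its own change? For the bond to the methylene end, the calculation finds that N3-C9 reaches half of its change at 59% of the stretch of the path in which the bonds change. For the bond to the substituted carbon, N8-C2 reaches half of its change at 56% of that stretch.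

What remains is the height of the hill itself. For the path just followed, the calculation gives a 17.5 kcal/mol barrier in electronic energy above the complex of the two partners at B3LYP-D3(BJ)/def2-SVP in the gas phase. With the energy taken again on the same geometries, it gives a 22.8 kcal/mol barrier in electronic energy above the complex of the two partners at ωB97M-V/def2-TZVP//B3LYP-D3(BJ)/def2-SVP in the gas phase.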